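The forecaster had the two drawn structures, the list of bonds that change, the level and the medium, and no number from the calculation. The reactant `C[C:1](C)(C[C:7](=[O:5])O)[C:2](N)=O` carries a quaternary carbon, C1, that bears two methyl groups, the primary amide carbon C2 and a methylene group leading to the carboxylic acid carbon C7. The product `CC1(C)C[C@@]1(O)OC(N)=O` contains a three-membered carbon ring. With labels the step reads `C[C:1](C)(C[C:7](O)=[O:5])[C:2](N)=O>>C[C:1]1(C)C[C@@:7]1(O)[O:5][C:2](N)=O`. The drawn structures fix the bookkeeping. C1-C2 breaks. C1-C7 forms and closes the small ring. C2-O5 forms and places the amide carbon on what was the carbonyl oxygen of the acid. C7-O5 drops to a single bond. The reacting atoms C1, C2, O5 and C7 form a ring of four atoms at the transition state.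

From the structures alone, the forecaster reasoned that nothing eases this motion. It reasoned that the two methyl groups on C1 would give no stabilisation to carbanion or radical character developing there, a mistake in the case of a radical, which methyl groups do stabilise. The forecaster judged the acid carbonyl a poor electrophile toward an unactivated carbon, and it thought that the amide carbon would be a poor leaving group from carbon. In the forecaster's view the carbonyl lost at C7 would be repaid only partly by the carbamate carbonyl at C2, which it mistakenly counted as new: that carbonyl is already present in the amide. The forecaster therefore expected a product lying well above the reactant in energy and a late transition state. The small ring was expected to be almost closed there, and the new carbon-oxygen bond was expected to be slightly shorter than the new carbon-carbon bond. For the barrier the forecaster expected a value beyond ordinary pericyclic ones, in the range of a forced thermal skeletal rearrangement.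

The geometry of the saddle point comes before the energies. For the ring-closing contact, the optimised structure has C1-C7 at 2.14 Å at the transition state, against C1-C7 at 1.50 Å at the product end of the path. The blind forecast of 2.05 Å for C1-C7 at the transition state came out 0.09 Å too short, which counts as a hit. The contact between the migrating carbon and the oxygen appears with C2-O5 at 1.54 Å, and it settles as C2-O5 at 1.37 Å at the product end of the path. On this second distance, the blind forecast of 1.95 Å for C2-O5 at the transition state came out 0.41 Å too long. The bond that is given up goes from C1-C2 at 1.56 Å at the reactant end of the path to C1-C2 at 2.30 Å at the transition state.

Lengths alone leave open how much bonding each contact carries, and here a convention is needed: charges are IAO charges and bond orders are Wiberg bond orders in the IAO basis, at B3LYP-D3(BJ)/def2-SVP. In these terms the bond order of C2-O5 at the transition state, 0.66, is larger than that of C1-C7, 0.28. The departing bond keeps a bond order of 0.27 for C1-C2 at the transition state, and the former carbonyl bond of the acid shows a bond order of 1.19 for C7-O5. Expressed as progress, C1-C7 has made 29% of its change in bond order, whereas C2-O5 has made 67% of its change in bond order. For the third bond, C1-C2 has made 70% of its change in bond order. On average the three forming and breaking bonds stand at 55% of their change in bond order. As to where the saddle point lies between the two minima, the blind forecast that the transition state would be late does not hold: the saddle point is central.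

The charges on the quaternary carbon can be set side by side: the analysis assigns 0.01 e on C1 at the reactant end of the path and -0.15 e on C1 at the transition state. The migrating carbon carries 0.42 e on C2 at the reactant end of the path and 0.53 e on C2 at the transition state.

The energies remain, and their convention is stated once: barriers are counted from the minimum at the reactant end of the path; unless something else is named they are given in electronic energy, in the gas phase, at ωB97M-V/def2-TZVP//B3LYP-D3(BJ)/def2-SVP. The two minima are separated by a 26.0 kcal/mol reaction energy in electronic energy between the minima at the two ends of the path at ωB97M-V/def2-TZVP//B3LYP-D3(BJ)/def2-SVP in the gas phase. The height of the saddle point was evaluated with three functionals on one set of geometries: keeping the structures of the saddle point and of the minima on both sides as B3LYP-D3(BJ)/def2-SVP gave them, the barrier in electronic energy above the minimum at the reactant end of the path in the gas phase is 93.5 kcal/mol at B3LYP-D3(BJ)/def2-SVP, 97.4 kcal/mol at M06-2X/def2-TZVP and 98.0 kcal/mol at ωB97M-V/def2-TZVP. Concerning that height, the blind forecast of 72.0 kcal/mol for the barrier in electronic energy above the minimum at the reactant end of the path at ωB97M-V/def2-TZVP//B3LYP-D3(BJ)/def2-SVP in the gas phase came out 26.0 kcal/mol too low.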